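Student: People quote several numbers for "the barrier" of `O=[C:1]=[CH:2]Cl` reacting with `[O:8]=[CH:9]c1cccs1`; which one is it, and what separates them?

Tutor: Start with the bonds that have to change. C2-C9 forms and C1-O8 forms. In the same step, C2-C1 drops to a single bond and C9-O8 drops to a single bond. Now look at the partners with their labels. In `O=[C:1]=[CH:2]Cl`, C2 carries the chlorine and a hydrogen, and C1 holds an oxygen of its own that it keeps to the end. In `c1csc([CH:9]=[O:8])c1`, C9 carries a hydrogen and the thiophene ring, and O8 is the oxygen that ends up on C1. The two molecules become one, and the product `O=C1O[C@@H](c2cccs2)[C@H]1Cl` contains a four-membered ring.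

That leaves two questions open. How high does the saddle point of this step stand above the two molecules apart? And what happens to that height as we move from one kind of energy to the next?

We need a convention before any number: energies are given in electronic energy at ωB97M-V/def2-TZVP//B3LYP-D3(BJ)/def2-SVP in the gas phase, unless something else is named, and a barrier is counted from the separated molecules. On that footing, the calculation finds a 19.0 kcal/mol barrier in electronic energy above the separated molecules at ωB97M-V/def2-TZVP//B3LYP-D3(BJ)/def2-SVP in the gas phase. This is our point of departure, and the other kinds of energy are each placed against it.

Take the zero-point energy next: going from electronic energy to electronic energy with zero-point energy at B3LYP-D3(BJ)/def2-SVP in the gas phase raises the barrier, counted from the separated molecules, by 1.3 kcal/mol. The figure for this kind of energy is a 20.3 kcal/mol barrier in electronic energy with zero-point energy above the separated molecules at ωB97M-V/def2-TZVP//B3LYP-D3(BJ)/def2-SVP in the gas phase.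

Enthalpy is the next stop, where the saddle point stands at a 19.7 kcal/mol barrier in enthalpy above the separated molecules at ωB97M-V/def2-TZVP//B3LYP-D3(BJ)/def2-SVP in the gas phase. Set beside the bare electronic energy, going from electronic energy to enthalpy at B3LYP-D3(BJ)/def2-SVP in the gas phase moves the barrier, counted from the separated molecules, by 0.7 kcal/mol, which counts as about the same.

Now comes free energy, the kind many people mean when they say "barrier". Here we reach a 33.0 kcal/mol barrier in free energy (harmonic, 1 atm) above the separated molecules at ωB97M-V/def2-TZVP//B3LYP-D3(BJ)/def2-SVP in the gas phase. In terms of the shift, going from electronic energy to free energy (harmonic, 1 atm) at B3LYP-D3(BJ)/def2-SVP in the gas phase raises the barrier, counted from the separated molecules, by 14.0 kcal/mol.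

The low modes offer a further choice. Treating them after Grimme yields a 33.7 kcal/mol barrier in free energy (low modes after Grimme, 1 atm) above the separated molecules at ωB97M-V/def2-TZVP//B3LYP-D3(BJ)/def2-SVP in the gas phase. Measured as a shift, going from electronic energy to free energy (low modes after Grimme, 1 atm) at B3LYP-D3(BJ)/def2-SVP in the gas phase raises the barrier, counted from the separated molecules, by 14.7 kcal/mol.

One choice remains. The standard state of a free energy for dissolved molecules is the agreed concentration at which every species is counted. Written for that state, the harmonic treatment yields a 31.1 kcal/mol barrier in free energy (harmonic, 1 M) above the separated molecules at ωB97M-V/def2-TZVP//B3LYP-D3(BJ)/def2-SVP in the gas phase. As a shift, going from electronic energy to free energy (harmonic, 1 M) at B3LYP-D3(BJ)/def2-SVP in the gas phase raises the barrier, counted from the separated molecules, by 12.1 kcal/mol.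

The treatment after Grimme, written for that state too, yields a 31.8 kcal/mol barrier in free energy (low modes after Grimme, 1 M) above the separated molecules at ωB97M-V/def2-TZVP//B3LYP-D3(BJ)/def2-SVP in the gas phase. Its shift completes the series: going from electronic energy to free energy (low modes after Grimme, 1 M) at B3LYP-D3(BJ)/def2-SVP in the gas phase raises the barrier, counted from the separated molecules, by 12.8 kcal/mol.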